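The reactant is an open chain: a nitroso group on a methylene carbon, then a carbinol carbon, then a carbon that bears two hydroxyl groups and a methyl group. The product is an N-methylhydroxylamine whose chain ends in a carboxylic acid group.

`OC(C[N:3]=[O:4])[C:2](O)([OH:7])[CH3:5]>>OC(C[N:3]([OH:4])[CH3:5])[C:2](O)=[O:7]`

As drawn, C5-N3 and O4-H7 form, while C5-C2 and O7-H7 break.

Atom by atom, the IAO charge, at B3LYP-D3(BJ)/def2-SVP, in e at the reactant end of the path, then at the transition state, then at the product end: C5 -0.42, -0.55, -0.28; C2 0.41, 0.47, 0.51; O7 -0.54, -0.42, -0.44; H7 0.35, 0.33, 0.33; O4 -0.22, -0.34, -0.46; N3 0.07, 0.02, -0.07. C5 is the carbon of the methyl group, bonded to the diol carbon on the reactant side and to nitrogen on the product side, and of the three places it is at the transition state that C5 is most negative: by 0.13 e against the reactant end of the path, by 0.27 e against the product end. O4 is the oxygen of the nitroso group, drawn with a double bond to N3 in the reactant; among the named atoms C5 and O4 have become more negative on the way to the transition state, by 0.13 e and 0.12 e, more than any other. O7 is the oxygen of one of the two hydroxyl groups on C2 and becomes the carbonyl oxygen of the acid; the largest shift toward positive charge among the named atoms on the way to the transition state is O7's: 0.12 e.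

Once more in the order reactant end of the path, transition state, product end, the bonds that change have these Wiberg orders (IAO basis, at B3LYP-D3(BJ)/def2-SVP): C5-N3 0.00, 0.40, 1.03; O4-H7 0.00, 0.30, 0.80; C5-C2 0.98, 0.34, 0.00; O7-H7 0.86, 0.56, 0.07; C2-O7 0.97, 1.31, 1.74; N3-O4 1.92, 1.47, 0.98. The reacting atoms form a ring of six atoms at the transition state, in which the methyl carbon lies between C2 and N3 and the hydrogen H7 lies between O7 and O4. Over the bonds that form or break (C5-N3, O4-H7, C5-C2 and O7-H7), and not over those that only change their order, the synchronicity at the transition state comes to 0.85; at 1 all of them would have gone through the same share of their change in bond order. The Wiberg orders of an atom's own changing bonds, summed at the reactant end of the path, then at the transition state, then at the product end: C5 (C5-N3 and C5-C2): 0.98, 0.74, 1.03, with its lowest value at the transition state; O4 (O4-H7 and N3-O4): 1.92, 1.77, 1.78, with a value at the transition state that is neither its lowest nor its highest by as much as 0.10; O7 (O7-H7 and C2-O7): 1.83, 1.87, 1.81, with less than 0.10 between the three. Lowest at the transition state, by 0.10 or more against both ends, in 95, neither lowest nor highest by that much in 5, highest in 0: that is how the sum of the orders of an atom's changing bonds stands in every 100 named atoms, in the steps computed for this set as this one was, that have two or more such bonds and are more negative at the transition state than at either end of the path; C5 is among the 95 with the lowest sum at the transition state. For this transfer of a methyl group and a hydrogen atom across the chain, the calculation gives a barrier of 67.2 kcal/mol in electronic energy above the minimum at the reactant end of the path at ωB97M-V/def2-TZVP//B3LYP-D3(BJ)/def2-SVP in the gas phase.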